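Notes to self on what "the barrier" means for this cycloaddition. Start with the drawn structures: `c1coc(/[CH:2]=[CH:8]/[CH:9]=[CH2:5])c1.N#C/[CH:6]=[CH:7]/C#N>>N#C[C@@H:6]1[CH2:5][CH:9]=[CH:8][C@H:2](c2ccco2)[C@H:7]1C#N`. In `c1coc(/[CH:2]=[CH:8]/[CH:9]=[CH2:5])c1` the butadiene chain runs C2, C8, C9, C5. C2 carries the furyl ring, a ring of five atoms with one oxygen, and C5 is a plain methylene end. In `N#C/[CH:6]=[CH:7]/C#N` both alkene carbons, C6 and C7, carry a cyano group, trans to each other. The two new bonds are C5-C6 and C2-C7, so a cyclohexene closes. C9-C8 rises to a double bond, while C5-C9, C8-C2 and C6-C7 each drop to a single bond. At the saddle point the reacting atoms form a ring of six atoms.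

Questions to carry along: how high is the saddle point, and how does that height depend on the kind of energy quoted and on the level used?

Convention before any value: energies are given in electronic energy at ωB97M-V/def2-TZVP//B3LYP-D3(BJ)/def2-SVP in the gas phase, unless something else is named, and a barrier is counted from the separated molecules. On that footing the calculation finds a barrier of 14.1 kcal/mol in electronic energy above the separated molecules at ωB97M-V/def2-TZVP//B3LYP-D3(BJ)/def2-SVP in the gas phase.

Now the kinds of energy. Zero-point energy is the vibrational energy that a molecule keeps even in its ground vibrational state. With it included, the same saddle point has a barrier of 15.9 kcal/mol in electronic energy with zero-point energy above the separated molecules at ωB97M-V/def2-TZVP//B3LYP-D3(BJ)/def2-SVP in the gas phase. Next in line is a barrier of 15.1 kcal/mol in enthalpy above the separated molecules at ωB97M-V/def2-TZVP//B3LYP-D3(BJ)/def2-SVP in the gas phase. The free-energy entry is a barrier of 28.8 kcal/mol in free energy (harmonic, 1 atm) above the separated molecules at ωB97M-V/def2-TZVP//B3LYP-D3(BJ)/def2-SVP in the gas phase. As a shift, going from electronic energy to free energy (harmonic, 1 atm) at B3LYP-D3(BJ)/def2-SVP in the gas phase raises the barrier, counted from the separated molecules, by 14.7 kcal/mol. Treating the low modes differently, I get a barrier of 29.6 kcal/mol in free energy (low modes after Grimme, 1 atm) above the separated molecules at ωB97M-V/def2-TZVP//B3LYP-D3(BJ)/def2-SVP in the gas phase. Changing the standard state leaves a barrier of 26.9 kcal/mol in free energy (harmonic, 1 M) above the separated molecules at ωB97M-V/def2-TZVP//B3LYP-D3(BJ)/def2-SVP in the gas phase. Both changes at once yield a barrier of 27.7 kcal/mol in free energy (low modes after Grimme, 1 M) above the separated molecules at ωB97M-V/def2-TZVP//B3LYP-D3(BJ)/def2-SVP in the gas phase.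

Then the level of theory, geometries untouched: with the saddle point and the minima on both sides kept as optimised at B3LYP-D3(BJ)/def2-SVP, the barrier in electronic energy above the separated molecules in the gas phase comes to 7.9 kcal/mol at B3LYP-D3(BJ)/def2-SVP, 11.2 kcal/mol at M06-2X/6-311+G(d,p), 13.4 kcal/mol at M06-2X/def2-TZVP, 11.4 kcal/mol at ωB97X-D/def2-SVP and 14.1 kcal/mol at ωB97M-V/def2-TZVP. Against the geometry's own level, in electronic energy in the gas phase, the change from B3LYP-D3(BJ)/def2-SVP to ωB97X-D/def2-SVP//B3LYP-D3(BJ)/def2-SVP raises the barrier, counted from the separated molecules, by 3.5 kcal/mol. For the next functional, in electronic energy in the gas phase, the change from B3LYP-D3(BJ)/def2-SVP to M06-2X/6-311+G(d,p)//B3LYP-D3(BJ)/def2-SVP raises the barrier, counted from the separated molecules, by 3.3 kcal/mol. Finally, in electronic energy in the gas phase, the change from B3LYP-D3(BJ)/def2-SVP to M06-2X/def2-TZVP//B3LYP-D3(BJ)/def2-SVP raises the barrier, counted from the separated molecules, by 5.5 kcal/mol.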